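The forecaster's first thought, as I retell it: an acyl group should be walking from carbon to oxygen. I start from `CC(N)(C(N)=O)C(N)=O` and want to reach `C/C(N)=C(/N)OC(N)=O`. Here is the labelled reaction: `C[C:9](N)([C:6](N)=[O:4])[C:2](N)=O>>C/[C:9](N)=[C:6](/N)[O:4][C:2](N)=O`.

I read the drawing. C9 is the quaternary carbon. It carries a methyl group, an amino group and two carboxamide groups. One carboxamide carbon is C2. The other is C6, and its carbonyl oxygen is O4. C9-C2 breaks. C2-O4 forms. C9-C6 rises to a double bond. C6-O4 drops to a single bond. That is the whole list.

Now the forecaster's reasoning. The forecaster pictured the migrating carbon crossing a small cyclic arrangement of the reacting atoms. It reasoned that such a shift would have no easy cyclic electron flow and should therefore be costly. The forecaster thought the carbonyl group on C2 could take up the oxygen lone pair while the old bond stretched. It reasoned that the nitrogen on C9 would push into the emerging double bond, and that the nitrogen on C6 would do the same from the other side. The forecaster concluded that these donors should soften the cost of the shift. For the geometry, the forecaster expected both partial bonds to be long. It reasoned that the breaking bond would be stretched beyond a normal single bond. The forming bond should be the shorter of the two, the forecaster argued, because oxygen is smaller and the bond would already be partly made. The forecaster assumed that making and breaking would be roughly balanced and that the reaction would not release much energy. From that balance it inferred where on the path the transition state should sit.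

I leave that there and go to the calculation. I commit to geometry before energy.

What does the saddle point look like? The reacting atoms C9, C6, O4 and C2 form a ring of four atoms there. The structure has a single imaginary frequency of 630i cm-1, and the path has a single stage.

I take the forming bond. The optimised saddle point has C2-O4 at 1.66 Å at the transition state. On this distance, the forecast of 1.85 Å for C2-O4 came out 0.19 Å too long. For scale, the path ends with C2-O4 at 1.36 Å at the product end of the path.

Next, the breaking bond. It starts as C9-C2 at 1.56 Å at the reactant end of the path. At the saddle point I find C9-C2 at 2.13 Å at the transition state. The forecast of 2.05 Å for C9-C2 came out 0.08 Å too short, which counts as a hit.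

How far have the bonds come? I need a definition here: by bond order is meant the Wiberg bond order in the IAO basis, by charge the IAO charge, at B3LYP-D3(BJ)/def2-SVP. Then C2-O4 stands at 55% of its change in bond order at the transition state, and C9-C2 stands at 65% of its change in bond order. The two bonds that only change order appear as C9-C6 with a bond order of 1.20 and C6-O4 with a bond order of 1.19. To put one figure on it, on average the two forming and breaking bonds stand at 60% of their change in bond order. As to the place of the saddle point on the path, the blind forecast that the transition state would be central holds: the transition state is central.

I check the charges on the migrating carbon and its two partners. The carbon goes from C2 with a charge of 0.42 e at the reactant end of the path to C2 with a charge of 0.51 e at the transition state. The oxygen goes from O4 with a charge of -0.52 e at the reactant end of the path to O4 with a charge of -0.45 e at the transition state. The quaternary carbon goes from C9 with a charge of 0.05 e at the reactant end of the path to C9 with a charge of -0.05 e at the transition state.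

Now the energies. I fix the convention once: what follows is electronic energy at ωB97M-V/def2-TZVP on geometries from B3LYP-D3(BJ)/def2-SVP in the gas phase wherever nothing else is named, with each barrier counted from the minimum at the reactant end of the path. From end to end the computed step has a 27.6 kcal/mol reaction energy in electronic energy between the minima at the two ends of the path at ωB97M-V/def2-TZVP//B3LYP-D3(BJ)/def2-SVP in the gas phase.

How high is the climb? I look at two other functionals on the same structures. One yields a barrier of 71.9 kcal/mol in electronic energy above the minimum at the reactant end of the path at B3LYP-D3(BJ)/def2-SVP in the gas phase. Another yields a barrier of 71.8 kcal/mol in electronic energy above the minimum at the reactant end of the path at M06-2X/def2-TZVP//B3LYP-D3(BJ)/def2-SVP in the gas phase. The value I carry forward is a barrier of 72.2 kcal/mol in electronic energy above the minimum at the reactant end of the path at ωB97M-V/def2-TZVP//B3LYP-D3(BJ)/def2-SVP in the gas phase. Against that number, the blind forecast of 42.0 kcal/mol for the barrier in electronic energy above the minimum at the reactant end of the path at ωB97M-V/def2-TZVP//B3LYP-D3(BJ)/def2-SVP in the gas phase came out 30.2 kcal/mol too low.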